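The forecaster could see the drawn structures, the bonds that change, the level and the medium, but it could see no number from the calculation. The reaction as drawn is `C=CC[N:2]=[N+:8]=[N-:6].COCC[C:7]#[CH:1]>>C=CC[n:2]1[n:8][n:6][cH:1][c:7]1CCOC`. As drawn, from left to right, this step is a 1,3-dipolar cycloaddition of an azide to an alkyne. Partner A is `C=CC[N:2]=[N+:8]=[N-:6]`, which bears N2, N6 and N8, and partner B is `[CH:1]#[C:7]CCOC`, which bears C1 and C7. Reading the labels from left to right, N2 is the azide nitrogen that carries the allyl group, N8 is the central nitrogen with the formal positive charge, and N6 is the terminal nitrogen with the formal negative charge. On the other side, C7 is the internal alkyne carbon and carries the methoxyethyl chain, while C1 is the terminal alkyne carbon and carries hydrogen. Two bonds form, N2-C7 and N6-C1. N2, N8, N6, C1 and C7 are thereby joined in a ring of five atoms, with the allyl group and the methoxyethyl chain on neighbouring ring atoms. The carbon-carbon double bond of the allyl group stands unchanged on both sides of the drawing.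

The forecaster reasoned that the allyl group would act as a plain alkyl substituent, with no meaningful conjugation to the dipole. It judged the methoxyethyl chain to be a simple alkyl group too, with no electronic activation. The forecaster concluded that neither partner would be activated and that the addition should be slow. The chain on C7 would sit next to the substituted nitrogen N2, and the forecaster expected this to add a small amount to the barrier. The forecaster inferred its figure for the barrier from these considerations. Both forming bonds were expected to lie in the usual range for pericyclic transition states. N6-C1 was expected to be the shorter of the two, with N6 mistaken for the more nucleophilic end, which in an azide is the substituted nitrogen (here N2), and with C1 as the less hindered carbon. N2-C7 should be slightly longer, with the allyl and methoxyethyl groups meeting across that bond. The forecaster pictured bond formation as roughly midway at the transition state, and it concluded that the transition state would be central.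

The optimised saddle point has N2-C7 at 2.23 Å at the transition state. The forecast of 2.25 Å for N2-C7 is 0.02 Å longer than the calculated value and counts as a hit. Its partner in the ring closure is N6-C1 at 2.14 Å. The forecast of 2.15 Å for N6-C1 is 0.01 Å longer than the calculated value and counts as a hit. In the finished ring, the calculation has N2-C7 at 1.37 Å at the product end of the path and N6-C1 at 1.36 Å.

Bond orders are Wiberg bond orders in the IAO basis and charges are IAO charges, at B3LYP-D3(BJ)/def2-SVP. The two forming bonds show N2-C7 with a bond order of 0.26 at the transition state and N6-C1 with a bond order of 0.33. The azide unit has N2-N8 with a bond order of 1.45 and N8-N6 with a bond order of 2.10, and the alkyne unit has C7-C1 with a bond order of 2.53. N2-C7 has made 21% of its change in bond order, and N6-C1 has made 24% of its change in bond order. The two forming bonds have made 22% of their change in bond order on average, alongside a synchronicity of 0.93 at the transition state. The position of the saddle point on the path comes next. The blind forecast that the transition state would be central does not hold: the transition state is early. Along the path the bonds change in one stage.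

What remains is the energy of the step. The level is ωB97M-V/def2-TZVP//B3LYP-D3(BJ)/def2-SVP in the gas phase, the energies are given in electronic energy and a barrier is counted from the separated molecules, unless something else is named. The frontier orbitals of the two molecules open this part. Partner A brings the HOMO of partner A at -7.1 eV at B3LYP-D3(BJ)/def2-SVP and the LUMO of partner A at -0.8 eV at B3LYP-D3(BJ)/def2-SVP. Partner B brings the HOMO of partner B at -7.0 eV at B3LYP-D3(BJ)/def2-SVP and the LUMO of partner B at 1.0 eV at B3LYP-D3(BJ)/def2-SVP. Of the two pairings across the partners, the gap from the HOMO of partner B to the LUMO of partner A at B3LYP-D3(BJ)/def2-SVP, 6.2 eV, is smaller than the gap from the HOMO of partner A to the LUMO of partner B at B3LYP-D3(BJ)/def2-SVP, 8.1 eV. Over the whole step, the calculation gives a reaction energy of -74.9 kcal/mol between the separate, relaxed molecules of the two sides, in electronic energy at ωB97M-V/def2-TZVP//B3LYP-D3(BJ)/def2-SVP in the gas phase. Reaching the geometry of the saddle point takes an electronic distortion energy of partner A of 19.5 kcal/mol at B3LYP-D3(BJ)/def2-SVP in the gas phase. For the other molecule the cost is an electronic distortion energy of partner B of 9.2 kcal/mol at B3LYP-D3(BJ)/def2-SVP in the gas phase. Against these two costs stands an electronic interaction energy of -15.5 kcal/mol between the two distorted partners at the transition state at B3LYP-D3(BJ)/def2-SVP in the gas phase. The 19.5 kcal/mol of electronic energy to distort partner A, the 9.2 kcal/mol of electronic energy to distort partner B and the electronic interaction energy of -15.5 kcal/mol between them add up to the barrier of 13.2 kcal/mol in electronic energy above the separated molecules at B3LYP-D3(BJ)/def2-SVP in the gas phase. The climb itself comes out as a barrier of 19.8 kcal/mol above the separated molecules, in electronic energy at ωB97M-V/def2-TZVP//B3LYP-D3(BJ)/def2-SVP in the gas phase. The blind forecast of 25.0 kcal/mol for the barrier in electronic energy above the separated molecules at ωB97M-V/def2-TZVP//B3LYP-D3(BJ)/def2-SVP in the gas phase lies 5.2 kcal/mol over the calculated value.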